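`CCOC(=O)[C:4]([S:9][CH2:3][CH:2]=[CH2:7])=[CH2:8]>>CCOC(=O)[C:4](=[S:9])[CH2:8][CH2:7][CH:2]=[CH2:3]`

`CC(C)(C)[C:4]([S:9][CH2:3][CH:2]=[CH2:7])=[CH2:8]>>CC(C)(C)[C:4](=[S:9])[CH2:8][CH2:7][CH:2]=[CH2:3]`

One class holds both reactions shown: taken from left to right as drawn, either one is a Claisen-type [3,3]-sigmatropic rearrangement of an allyl vinyl or allyl aryl ether, sulfide or amine.

Both reactions have the same chain of six labelled atoms: C8, C4, S9, C3, C2 and C7. On the left-hand side of each stands an allyl vinyl sulfide. S9 carries the allyl unit through C3 and the vinyl unit through C4, with one double bond from C4 to the methylene end C8 and another from C2 to the methylene end C7. On the right-hand side of each stands a molecule in which sulfur is held by C4 alone, through a double bond, and an open carbon chain runs from C4 through C8, C7 and C2 to a terminal double bond at C3. The right-hand side has a new bond, C8-C7, and S9-C3 is gone. C4-S9 rises to a double bond and C3-C2 rises to a double bond. C8-C4 drops to a single bond and C2-C7 drops to a single bond. The one group changed is the substituent on C4: an ethoxycarbonyl group in the ethoxycarbonyl member, a tert-butyl group in the tert-butyl member. On both sides of each reaction it sits directly on C4, an atom whose bonds change.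

Lower means more negative or less positive, and a lower member is named only where the two differ by more than 1.0 kcal/mol; the structures of reactants and products were optimised once, in the gas phase, and both media use them; the level B3LYP-D3(BJ)/def2-SVP and electronic energy are common to the four reaction energies; one definition serves both members: right-hand side less left-hand side, taken between the reactant and the product, each at its lowest located minimum.

Taken in the gas phase, the reaction energy is -1.7 kcal/mol in the ethoxycarbonyl member's case and -6.1 kcal/mol in the tert-butyl member's; the two differ by 4.4 kcal/mol, with the tert-butyl member the lower.

The ethoxycarbonyl member's reaction energy in a conductor-like polarizable continuum model of acetonitrile amounts to -1.9 kcal/mol, the tert-butyl member's to -6.3 kcal/mol; the difference comes to 4.4 kcal/mol, and the lower value belongs to the tert-butyl member.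

The difference, the tert-butyl member's reaction energy less the ethoxycarbonyl member's, is itself a reaction energy: that of a formal exchange, the tert-butyl member's reaction run forwards and the ethoxycarbonyl member's run backwards.

The shifts from the gas phase to the conductor-like model of acetonitrile are -0.2 kcal/mol (the ethoxycarbonyl member) and -0.2 kcal/mol (the tert-butyl member); the difference is -4.4 kcal/mol both times: unchanged to the tenth.

In this class, where 1,477 pairs of 1,515 reactions are counted, the median sizes are 1.1 kcal/mol for the shift of a reaction energy and 0.5 kcal/mol for the change of a difference; in eight pairs out of ten the change stays at 1.1 kcal/mol or less; 1,083 pairs can be ranked in the gas phase, and in the conductor-like model of acetonitrile the ranking is unchanged in 952, reversed in none and lost, as too close, in 131; that count includes this pair.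

Looking ahead to the next pair of this class, the difference in the gas phase is kept as the estimate in the conductor-like model of acetonitrile, with 1.1 kcal/mol either way covering eight cases out of ten; of the 1,083 ranked pairs the ranking survives in 952; for a single reaction energy the median shift is 1.1 kcal/mol, two times the difference's 0.5 kcal/mol or more; the accuracy of the continuum model is not what these counts test.

The rule holds exactly here: the difference is the same to the tenth at both settings; the tert-butyl member stays the lower member, in the gas phase and in the conductor-like model of acetonitrile.

How often such an estimate holds was counted on some computed cases of the class; for further cases it may hold less often.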